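The bonds to be made and broken can be read from the drawing: `Brc1ccc(-[c:6]2[n:1][n:8][cH:11][n:4][n:5]2)cc1.[CH:10]#[CH:2]>>Brc1ccc([C@@:6]23[N:1]=[N:8][C@@H:11]([N:4]=[N:5]2)[CH:2]=[CH:10]3)cc1`. As drawn, from left to right, this step is a Diels-Alder reaction of an azine with an alkyne.

Two bonds have to be made, C6-C10 and C11-C2, and no bond comes apart completely. One reactant is a tetrazine, a six-membered ring of two carbons, C6 and C11, and four nitrogens. These nitrogens lie in two adjacent pairs, N1 with N8 and N4 with N5, and the pairs keep C6 and C11 opposite each other across the ring. C6 carries a phenyl ring with a bromine at the position opposite its link to C6, while C11 carries a hydrogen. The other reactant is acetylene, the simplest alkyne, with C10 triple-bonded to C2 and one hydrogen on each carbon. The product is a single bicyclic molecule with C6 and C11 as its bridgeheads, joined by three bridges of two atoms each: N1-N8, N5-N4 and C10-C2. In the new framework, C10-C2 drops to a double bond. The ring bonds C6-N1, C6-N5, N4-C11 and N8-C11 each drop to a single bond. N1-N8 and N5-N4 each rise to a double bond. C6 and C11 have three bonded neighbours apiece in the tetrazine and four apiece in the bicycle.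

In this class two molecules become one; each reaction energy is the difference between the separate, relaxed molecules of the two sides: what the product side has, less what the reactant side has; a single level serves throughout, B3LYP-D3(BJ)/def2-SVP in the gas phase, for geometries and harmonic frequencies too; for the free energies every species is an ideal gas at 1 atm and 298.15 K; the entropy term is minus the temperature times the change of entropy, product side less reactant side, a plus sign for entropy lost. This step's reaction energy: -36.9 kcal/mol in electronic energy, -23.2 kcal/mol in free energy; the correction is +13.7 kcal/mol. By itself the entropy term is +11.7 kcal/mol: of two molecules' translation and rotation only one molecule's is left in the product; zero-point energy and thermal enthalpy account for the other +2.0 kcal/mol of the correction. Across all classes, over 30,148 computed steps in which two molecules become one (none larger than 28 non-hydrogen atoms), the middle one of the corrections is +18.1 kcal/mol; four in five stay between +16.0 kcal/mol and +19.8 kcal/mol; where no class is known, the rule by the count of molecules serves: add 18.1 kcal/mol to the electronic reaction energy and keep a margin of 2.1 kcal/mol. That count is mostly of cycloadditions, though, and a whole class of any kind can lie outside its margin, often at about 15 kcal/mol. Narrowed to this class (182 counted steps) the median correction is +17.7 kcal/mol and four in five fall between +15.7 kcal/mol and +19.3 kcal/mol; this step lies under that range. To estimate the reaction energy in free energy of a further step of this class, add 17.7 kcal/mol to its electronic reaction energy and allow a margin of 2.0 kcal/mol (how far that range reaches from its median: at least four in five of the counted steps stay within that margin); the two margins come from how far the corrections scatter; the error of the level itself is in neither. The rule by the count of molecules, worked on this step, gives -18.8 kcal/mol where the calculation has -23.2 kcal/mol: 4.4 kcal/mol apart, outside that rule's margin of 2.1 kcal/mol. By the class's median, -36.9 kcal/mol plus 17.7 kcal/mol, the estimate for this step is -19.2 kcal/mol: a gap of 4.0 kcal/mol to the computed -23.2 kcal/mol, outside the class's margin of 2.0 kcal/mol; the nearer estimate is the class's.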